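Which bonds have to be made and broken in `CC(C)(C(F)(F)F)[C:4]#[CH:1].Cl[B:2](Cl)[Cl:3]>>CC(C)(C(F)(F)F)/[C:4](=[CH:1]/[Cl:3])[B:2](Cl)Cl`? C4-B2 and C1-Cl3 have to form, and B2-Cl3 has to break. As drawn, from left to right, this step is a haloboration of an alkyne, boron and the halogen adding to one side over four centres. What are you looking at in the two molecules? One is a terminal alkyne, `[CH:1]#[C:4]C(C)(C)C(F)(F)F`, with a triple bond between C4 and C1. C1 carries a single hydrogen, and C4 carries a quaternary carbon that bears two methyl groups and a trifluoromethyl group. The other, `Cl[B:2](Cl)[Cl:3]`, is boron trichloride: B2 is bonded to three chlorine atoms, and Cl3 is the one to watch. Which carbon takes which atom? Boron goes to C4, the internal carbon of the triple bond, and chlorine goes to C1, the terminal one. And what is new in the product, `CC(C)(/[C:4](=[CH:1]/[Cl:3])[B:2](Cl)Cl)C(F)(F)F`? C4-C1 is now a double bond, with B2 and Cl3 cis to each other across it. C4 bears B2 beside the quaternary carbon, C1 bears Cl3 and its hydrogen, and B2 keeps two chlorine atoms. Barriers from the separated molecules, in electronic energy, in the gas phase, on geometries optimised at B3LYP-D3(BJ)/def2-SVP. This step's barrier reads 23.2 kcal/mol at B3LYP/def2-SVP and 13.1 kcal/mol at B3LYP-D3(BJ)/def2-SVP, a move by -10.1 kcal/mol. Over 53 steps of the class, computed alike, that change has a median of -8.0 kcal/mol; its middle eight tenths run from -10.4 kcal/mol to -6.1 kcal/mol: this step lies inside that span. For a next step of this class computed alike, add the class's median to its barrier at B3LYP/def2-SVP and allow 2.4 kcal/mol either way for the barrier at B3LYP-D3(BJ)/def2-SVP: of the steps counted, eight of ten or more bear that out. Left as it stands, this step's 23.2 kcal/mol at B3LYP/def2-SVP lies 10.1 kcal/mol from its barrier at B3LYP-D3(BJ)/def2-SVP; adding the median gives 15.2 kcal/mol and leaves 2.1 kcal/mol: within the allowance. This step is one of the 53 steps counted.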